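`CC(C)(C1CCCC1)[CH:7]=[O+:9][BH3-:6]`

Two methyl groups and a cyclopentyl ring sit on the carbon next to the reacting carbon C7 in the step `CC(C)(C1CCCC1)[CH:7]=[O+:9][BH3-:6]>>CC(C)(C1CCCC1)[CH2:7][O:9][BH2:6]`. The step drawn here, read from left to right, is a hydride shift from boron to carbon in the Lewis adduct of a borane and a carbonyl compound. The carbon bearing these groups is bonded to four carbons and carries no hydrogen. In the reactant, C7 carries one hydrogen and is joined to O9 by a double bond, which makes the carbonyl partner an aldehyde. O9 bears a formal positive charge and is bonded to B6, the boron of the borane partner. B6 bears a formal negative charge and three hydrogens, H6 among them. H6 leaves B6 and passes to C7: the B6-H6 bond breaks and the H6-C7 bond forms in the same step. C7-O9 drops to a single bond. In the product, C7 is a methylene carbon, with the former H6 and its original hydrogen, between O9 and the neighbouring carbon. B6 carries two hydrogens and is bonded to O9, and both of these atoms are formally neutral. A solvent model enters by single points alone, on the geometries optimised in the gas phase; barriers are told in electronic energy, at B3LYP-D3(BJ)/def2-SVP; the zero of every barrier is the reactant at its lowest located minimum. From the gas phase to a conductor-like polarizable continuum model of acetonitrile this step's barrier goes from 15.8 kcal/mol to 19.2 kcal/mol; the shift with the change of medium is +3.4 kcal/mol. Across the 257 steps counted in this class, the shifts centre on a median of +2.8 kcal/mol, with eight of ten inside +2.0 kcal/mol to +3.4 kcal/mol; this step is one of the counted; it lies at the upper edge of that span. For a further step that belongs to this class, the barrier in the conductor-like model of acetonitrile is estimated as the one in the gas phase plus 2.8 kcal/mol; the margin that goes with the estimate is 0.8 kcal/mol, the farthest that the span runs from its median; that margin is on the change of medium alone. For the step at hand, 15.8 kcal/mol plus 2.8 kcal/mol gives 18.6 kcal/mol, beside 19.2 kcal/mol computed in the conductor-like model of acetonitrile, and that leaves 0.6 kcal/mol, inside the margin; with nothing added the gap would be 3.4 kcal/mol.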